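`[H]/N=[C:5]([O:8]N)/[C:7](C)=[CH:6]/O`

Student: How high is the barrier when the aminooxy group moves from C5 to C6 in `[H]/N=[C:5]([O:8]N)/[C:7](C)=[CH:6]/O`, and what does the transition state look like?

Tutor: Let us begin with somebody who had only the drawn structures. The forecaster pictured the step as a shift of the aminooxy group along a chain of three carbon atoms. The drawing shows what has to happen. O8 is bonded to C5, the carbon that also carries the imine nitrogen. C5 is bonded to C7, which carries the methyl group, and C7 is bonded to C6, which carries the hydroxyl group. In the product `C[C:7](=[C:5]=N)[CH:6](O)[O:8]N` the oxygen O8 stands on C6. So C5-O8 breaks and C6-O8 forms. C7-C6 drops to a single bond, and C5-C7 rises to a double bond. The reacting atoms C5, C7, C6 and O8 close a ring of four atoms at the transition state.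

From there the forecaster reasoned toward a barrier. It thought that a migrating oxygen would have to keep partial bonding to both ends of the chain while the double bonds rearrange, and that this should be electronically awkward. The lone pair on O8 was expected to help somewhat. The forecaster judged that the methyl group and the hydroxyl group would do nothing to ease the passage. It reasoned that the hydroxyl group should make C6 a poor partner for the incoming oxygen. The amino group on O8 was expected to weaken the breaking bond slightly, which should take a small amount off the barrier.

Then came the look of the transition state. The forecaster argued that the product would cost energy, since it carries cumulated double bonds and gives up the conjugation of the starting material. The forecaster concluded that the step should be uphill and that the transition state should therefore come late, close to the product. It expected C5-O8 to be well stretched there, and it expected C6-O8 to be the shorter of the two.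

Now to the calculation, and geometry comes before energy. At the start, the optimised structure has C5-O8 at 1.40 Å at the reactant end of the path. On the way over the saddle point this bond stretches, and the optimised saddle point has C5-O8 at 1.73 Å at the transition state. On this length, the forecast of 2.05 Å for C5-O8 came out 0.32 Å too long. The other contact of O8 is the new bond, and the saddle point shows C6-O8 at 1.89 Å. The forecast of 1.95 Å for C6-O8 came out 0.06 Å too long, which counts as a hit. But the guess that C6-O8 would be shorter than C5-O8 at the transition state does not hold: it is the longer of the two. For reference, the finished bond is C6-O8 at 1.42 Å at the product end of the path.

Lengths alone do not tell how far a bond has come, and bond orders are the tool for that question. A word on definitions: bond orders are Wiberg bond orders in the IAO basis and charges are IAO charges, at B3LYP-D3(BJ)/def2-SVP. By this count, C5-O8 stands at 46% of its change in bond order at the transition state, and C6-O8 stands at 46% of its change in bond order. The two carbon-carbon bonds of the chain are caught in between as well, with a C7-C6 bond order of 1.18 and a C5-C7 bond order of 1.36. As for the course of the path, along the path the bonds change in one stage. Where the saddle point lies between the two ends: the blind forecast that the transition state would be late does not hold: the saddle point is central.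

That leaves your question about the height. The convention for the energies is this: what follows is electronic energy at ωB97M-V/def2-TZVP on geometries from B3LYP-D3(BJ)/def2-SVP in the gas phase wherever nothing else is named, with each barrier counted from the minimum at the reactant end of the path. Between the ends the calculation finds a 20.4 kcal/mol reaction energy in electronic energy between the minima at the two ends of the path at ωB97M-V/def2-TZVP//B3LYP-D3(BJ)/def2-SVP in the gas phase. The climb to the ring of four atoms comes out as a barrier of 65.2 kcal/mol in electronic energy above the minimum at the reactant end of the path at ωB97M-V/def2-TZVP//B3LYP-D3(BJ)/def2-SVP in the gas phase. Against that number, the blind forecast of 42.0 kcal/mol for the barrier in electronic energy above the minimum at the reactant end of the path at ωB97M-V/def2-TZVP//B3LYP-D3(BJ)/def2-SVP in the gas phase came out 23.2 kcal/mol too low.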